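`C/[N+:8]([O-:7])=[CH:3]/c1cccc(Cl)c1.FC(F)[C:2]#[CH:5]`

One partner has a carbon, C3, that carries one hydrogen and a phenyl ring with a chlorine in the meta position. C3 is double-bonded to N8, and N8 bears a methyl group and the oxygen O7. As drawn, N8 has a formal positive charge and O7 a formal negative charge. The other partner has a triple bond between C2 and C5: C2 carries the difluoromethyl group, and C5 carries a hydrogen. The reaction as drawn is `C/[N+:8]([O-:7])=[CH:3]/c1cccc(Cl)c1.FC(F)[C:2]#[CH:5]>>C[N:8]1[O:7][CH:5]=[C:2](C(F)F)[C@@H:3]1c1cccc(Cl)c1`. As drawn, from left to right, this step is a 1,3-dipolar cycloaddition of a nitrone to an alkyne.

Reading across the arrow, C3-C2 and O7-C5 are the two bonds that form. C3-N8 drops to a single bond. C2-C5 is triple on the left and double on the right. The product holds a ring of five atoms, in the sequence N8, O7, C5, C2, C3. The difluoromethyl group on C2 stands next to C3, which keeps the chlorinated phenyl ring, and C5 keeps its hydrogen and stands next to O7. The methyl group stays on N8, and the product is drawn with no formal charges.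

Now the path can be followed from the reactant end. Energies are given in electronic energy at B3LYP-D3(BJ)/def2-SVP in the gas phase and a barrier is counted from the complex of the two partners, unless something else is named. Charges are IAO charges and bond orders are Wiberg bond orders in the IAO basis. The pairs to read are C3 with C2 and O7 with C5: the point at 3% of the stretch of the path in which the bonds change has an electronic energy at B3LYP-D3(BJ)/def2-SVP in the gas phase of 7.1 kcal/mol above the complex of the two partners, with 2.68 Å for C3-C2 (bond order 0.05), 2.43 Å for O7-C5 (0.08).

Where does the transition state lie on this path? The transition state lies at 42% of the stretch of the path in which the bonds change. There the reacting atoms form a ring of five atoms.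

How high does it stand? The climb to it comes out as a barrier of 15.4 kcal/mol above the complex of the two partners, in electronic energy at B3LYP-D3(BJ)/def2-SVP in the gas phase. A further calculation gives a barrier of 17.7 kcal/mol above the complex of the two partners, in electronic energy at ωB97M-V/def2-TZVP//B3LYP-D3(BJ)/def2-SVP in the gas phase.

How far have the two forming bonds come at the transition state? Early or late is judged here by the bond orders: on average the two forming bonds have come 32% of their way at the transition state (early under 40%, late over 60%), which makes it early; the place on the way, in per cent of the stretch, is a second measure.

Along the path the bonds change in one stage. Do O7-C5 and C3-C2 change together or one after the other? Along the path O7-C5 and C3-C2 change together. In detail, O7-C5 has made half of its change by 55% of the stretch of the path in which the bonds change, and C3-C2 has made half of its change by 57% of that stretch.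

Once more the pairs to read are C3 with C2 and O7 with C5: the point at 96% of the stretch of the path in which the bonds change has an electronic energy at B3LYP-D3(BJ)/def2-SVP in the gas phase of 27.0 kcal/mol below the complex of the two partners, with 1.62 Å for C3-C2 (bond order 0.91), 1.41 Å for O7-C5 (1.03). The path goes on beyond the point at 96% of that stretch: the energy there is still 14.4 kcal/mol above the minimum at the product end of the path. The step has a -41.4 kcal/mol reaction energy between the minima at the two ends of the path, in electronic energy at B3LYP-D3(BJ)/def2-SVP in the gas phase.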